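Let us put the reaction on the board: `Br[c:9]1[cH:8][cH:6]o[cH:4]1.c1coc([C:3](c2ccco2)=[S:2])c1>>Br[C:9]1=[CH:8][C@H:6]2O[C@@H:4]1[C:3](c1ccco1)(c1ccco1)[S:2]2`

On the left stands a furan ring with bromine on C9. C9 is bonded to C4 and to C8. So C4, one of the two carbons that react, sits right next to the carbon that bears the bromine. The other reacting carbon, C6, has C8 as its neighbour, and C8 bears hydrogen. C4 and C6 each carry a hydrogen and each are bonded to the ring oxygen. On the right stands C3, with a double bond to S2 and two furan rings, each attached through a carbon next to its oxygen. Reading across to the product, C4-C3 and C6-S2 are the new bonds, C3-S2 drops to a single bond, and C9-C8 rises to a double bond. The ring oxygen now bridges C4 and C6, and the bromine stays on C9.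

As drawn, from left to right, this step is a hetero-Diels-Alder reaction of a diene with a thiocarbonyl compound.

Two questions are open. How high is the barrier to this saddle point at each level we have? And where does the product lie relative to the separated reactants at each of them?

We work with one set of structures: the saddle point and the minima on both sides were optimised at B3LYP-D3(BJ)/def2-SVP, and every other level is a single point on those geometries. Energies are given in electronic energy at B3LYP-D3(BJ)/def2-SVP in the gas phase and a barrier is counted from the separated molecules, unless something else is named.

For this saddle point, the calculation gives a barrier of 12.0 kcal/mol at B3LYP-D3(BJ)/def2-SVP in the gas phase, in electronic energy, above the separated molecules. On the same structures we write down a barrier of 25.0 kcal/mol at B3LYP/def2-SVP//B3LYP-D3(BJ)/def2-SVP in the gas phase, in electronic energy, above the separated molecules. Next on the board comes a barrier of 7.6 kcal/mol at PBE0-D3(BJ)/def2-SVP//B3LYP-D3(BJ)/def2-SVP in the gas phase, in electronic energy, above the separated molecules. Beside it we put a barrier of 13.0 kcal/mol at ωB97X-D/def2-SVP//B3LYP-D3(BJ)/def2-SVP in the gas phase, in electronic energy, above the separated molecules. The column closes with a barrier of 12.2 kcal/mol at M06-2X/6-31G(d)//B3LYP-D3(BJ)/def2-SVP in the gas phase, in electronic energy, above the separated molecules.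

Now the other end of the path, with the product and the separated reactants. We begin this second column with a -0.7 kcal/mol reaction energy at B3LYP-D3(BJ)/def2-SVP in the gas phase, in electronic energy, between the separate, relaxed molecules of the two sides. Under it goes a 12.2 kcal/mol reaction energy at B3LYP/def2-SVP//B3LYP-D3(BJ)/def2-SVP in the gas phase, in electronic energy, between the separate, relaxed molecules of the two sides. Then comes a -8.7 kcal/mol reaction energy at PBE0-D3(BJ)/def2-SVP//B3LYP-D3(BJ)/def2-SVP in the gas phase, in electronic energy, between the separate, relaxed molecules of the two sides. The next entry is a -6.2 kcal/mol reaction energy at ωB97X-D/def2-SVP//B3LYP-D3(BJ)/def2-SVP in the gas phase, in electronic energy, between the separate, relaxed molecules of the two sides. The column ends with a -5.8 kcal/mol reaction energy at M06-2X/6-31G(d)//B3LYP-D3(BJ)/def2-SVP in the gas phase, in electronic energy, between the separate, relaxed molecules of the two sides.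

Back to the barrier, and we take the levels in the same order, each set against the level of the geometry. With B3LYP-D3(BJ)/def2-SVP as the reference, B3LYP/def2-SVP//B3LYP-D3(BJ)/def2-SVP gives a barrier, counted from the separated molecules, that is 13.0 kcal/mol higher, in electronic energy in the gas phase. Moving along the board, with B3LYP-D3(BJ)/def2-SVP as the reference, PBE0-D3(BJ)/def2-SVP//B3LYP-D3(BJ)/def2-SVP gives a barrier, counted from the separated molecules, that is 4.4 kcal/mol lower, in electronic energy in the gas phase. Finally, with B3LYP-D3(BJ)/def2-SVP as the reference, M06-2X/6-31G(d)//B3LYP-D3(BJ)/def2-SVP moves the barrier, counted from the separated molecules, by no more than 0.2 kcal/mol, in electronic energy in the gas phase: the two values count as about the same.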